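In the step `C=[C:8]=[C:4](C)[C:7](=[O:1])[NH:5]C>>C=[C:8]([C:4](C)=[C:7]=[O:1])[NH:5]C`, a methyl group sits on C4 and another on N5, N5 also bears a hydrogen, and a methylene end stands on C8. By its class are meant the steps of two public data sets, computed anew, that share its pattern of bonds formed, broken and changed in order between the same elements. The reactant `C=[C:8]=[C:4](C)[C:7](=[O:1])[NH:5]C` is a secondary amide built on an allene. C8 is the central carbon of that allene, doubly bonded both to the methylene carbon and to C4. C4 carries its methyl group and is joined by a single bond to the carbonyl carbon C7. C7 holds O1 by a double bond and N5 by a single bond, so N5 is the amide nitrogen. Along the chain through C7 and C4, N5 stands three bonds from C8. Neither molecule contains a ring as drawn, neither carries a formal charge, and the two are isomers. The step transfers the methylamino group from the carbonyl carbon to the central carbon of the allene: N5-C7 breaks and N5-C8 forms. In the same step, C4-C8 drops to a single bond and C7-C4 rises to a double bond. C7-O1 is drawn as a double bond on both sides of the arrow. At the saddle point, four of the five labelled atoms form a ring, and C7-O1, a bond that changes only in its computed order, lies outside it. The product `C=[C:8]([NH:5]C)[C:4](C)=[C:7]=[O:1]` is a ketene, in which C7 bears O1 and C4 alone, each through a double bond. C8 now bears the methylamino group, and N5 keeps its hydrogen and its methyl group. Electronic energies in the gas phase, barriers from the minimum at the reactant end of the path; both levels on geometries from B3LYP-D3(BJ)/def2-SVP. -1.7 kcal/mol: by so much this step's barrier moves from M06-2X/def2-TZVP, 40.7 kcal/mol, to ωB97M-V/def2-TZVP, 39.0 kcal/mol. In its class, 181 steps computed alike, the same change comes to -1.5 kcal/mol in the median and to between -2.2 kcal/mol and -0.9 kcal/mol in eight of ten: this step lies inside that span. What to allow for on a next step of this class computed alike: 0.7 kcal/mol around the barrier at M06-2X/def2-TZVP with the class's median added, as in eight of ten or more of these steps. This step's own sum, 39.2 kcal/mol, misses its barrier at ωB97M-V/def2-TZVP by 0.2 kcal/mol: within the allowance; with nothing added the two barriers lie 1.7 kcal/mol apart; this step is itself among the 181 steps counted.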